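`Fc1cccc([C:7]([CH:10]=[C:9]=[O:5])=[O:4])c1.CO[C:3]#[CH:1]>>CO[c:3]1[o:4][c:7](-c2cccc(F)c2)[cH:10][c:9](=[O:5])[cH:1]1`

`Fc1cccc([C:7]([CH:10]=[C:9]=[O:5])=[O:4])c1.C[C:3]#[CH:1]>>C[c:3]1[o:4][c:7](-c2cccc(F)c2)[cH:10][c:9](=[O:5])[cH:1]1`

Read from left to right, both reactions drawn here are of one class: each is a [4+2] cycloaddition of an alpha-oxoketene with an alkyne to a 4H-pyran-4-one.

Both reactions start from one and the same alpha-oxoketene, and the reacting atoms carry the same labels in both. In this molecule an aryl ring, with fluorine meta to the point of attachment, is bonded to C7. C7 carries the ketone oxygen O4 and is single-bonded to C10, and C10 bears one hydrogen and is double-bonded to the ketene carbon C9, which ends in O5. The second molecule is a terminal alkyne with the triple bond C3-C1, and C1 bears hydrogen. In both reactions two new bonds form: O4-C3 and C9-C1. No bond of the drawing breaks. O4-C7 drops to a single bond, C10-C9 drops to a single bond, C7-C10 rises to a double bond, and C3-C1 is left as a double bond. The one group that is changed sits directly on C3, an atom that gains a bond: in the methoxy member it is a methoxy group, bonded through its oxygen, and in the methyl member it is a methyl group. Each product is a six-membered ring of O4, C3, C1, C9, C10 and C7, with O5 as the ring ketone oxygen on C9, the aryl ring on C7 and the changed group on C3, next to the ring oxygen.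

Both members' barriers are counted from the separated molecules; no lower barrier is named where the two lie within 1.0 kcal/mol; electronic energy and the level B3LYP-D3(BJ)/def2-SVP apply to every barrier here; each structure is the one optimised in the gas phase, with the solvent model added by a single-point calculation.

In the gas phase one finds a barrier of 2.8 kcal/mol for the methoxy member and of 11.9 kcal/mol for the methyl member; between the two lies a gap of 9.1 kcal/mol, the methoxy member being the lower.

In a conductor-like polarizable continuum model of acetonitrile the calculation gives 6.0 kcal/mol for the methoxy member and 14.2 kcal/mol for the methyl member: the two lie 8.2 kcal/mol apart, and the methoxy member has the lower barrier.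

The methoxy member's barrier moves by +3.2 kcal/mol from the gas phase to the conductor-like model of acetonitrile, the methyl member's by +2.3 kcal/mol; taken as the methyl member's barrier less the methoxy member's, the gap is +9.1 kcal/mol in the gas phase and +8.2 kcal/mol in the conductor-like model of acetonitrile, a move of 0.9 kcal/mol.

Over 299 counted pairs, made of 216 reactions of this class, by size, the median move is 2.6 kcal/mol for a barrier and 0.4 kcal/mol for a gap, and eight gaps of ten move by 0.7 kcal/mol or less; among the 196 pairs with a called gap in the gas phase the order is the same in the conductor-like model of acetonitrile for 170, the other way round for 2 and too close to call for 24; this pair is among those counted.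

Turning to a further pair of the class, the gap in the gas phase carries over to the conductor-like model of acetonitrile as it is, within 0.7 kcal/mol in eight cases of ten; the barriers themselves move at least twice as far: 2.6 kcal/mol in the median against 0.4 kcal/mol; these numbers leave aside how near the continuum model comes to the truth.

This pair's own move of the gap, 0.9 kcal/mol, lies beyond the 0.7 kcal/mol that covers eight cases of ten; and the order stands: the lower barrier is the methoxy member's in the gas phase and in the conductor-like model of acetonitrile.

How often such an estimate holds was counted on some computed cases of the class; for further cases it may hold less often.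

With the geometries unchanged, a better level, ωB97M-V/def2-TZVP, gives gas-phase barriers of 9.2 kcal/mol for the methoxy member and 19.4 kcal/mol for the methyl member.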